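Bonds to sort out in `O=[C:5]1[C@@H:7]2C[C@@H](Oc3ccccc3)[C@@H:8]([CH:6]=[CH:4]2)[O:3]1>>O=[C:5]=[O:3].c1ccc(O[C@@H]2C[CH:7]=[CH:4][CH:6]=[CH:8]2)cc1`: C7-C5 and C8-O3 break, C7-C4, C6-C8 and O3-C5 each rise to a double bond, and C4-C6 drops to a single bond. As drawn, from left to right, this step is a retro-Diels-Alder loss of carbon dioxide from the bicyclic adduct of a 2-pyrone and an alkene. Reactant first. It's a bicycle with C7 and C8 as bridgeheads, joined by three bridges of two atoms each. One bridge is the lactone: C5 carries the carbonyl oxygen and is tied to C7 on one side and to the ring oxygen O3 on the other, and O3 is bonded to C8. The second bridge is the alkene, with C4 on C7 and C6 on C8; each of these two alkene carbons carries one hydrogen. The third bridge is saturated: a methylene on C7, then a ring carbon bearing the phenoxy group through its oxygen, and that carbon is bonded to C8. Any two bridges plus the bridgeheads make a six-membered ring. Each bridgehead has one hydrogen; C7 has three carbon neighbours, while C8 has two carbons and O3. Now the products. The lactone bridge comes off as carbon dioxide, `O=[C:5]=[O:3]`, with C5 bearing its two oxygens and nothing else. The other product, `[CH:4]1=[CH:7]C[C@@H](Oc2ccccc2)[CH:8]=[CH:6]1`, is a cyclohexadiene, one six-membered carbocycle: C7 and C8 are alkene carbons now, each with one hydrogen, and C4 and C6 form the middle of the diene. On geometries from B3LYP-D3(BJ)/def2-SVP throughout: electronic energies in the gas phase, with barriers from the reactant at its lowest located minimum. -0.2 kcal/mol: by so much this step's barrier moves from B3LYP/def2-SVP, 32.7 kcal/mol, to B3LYP-D3(BJ)/def2-SVP, 32.5 kcal/mol. Its class, 244 steps computed alike, has a median of -0.3 kcal/mol for that change, with eight of ten from -0.7 kcal/mol to +0.2 kcal/mol: this step lies inside that span. A small median move, -0.3 kcal/mol: the allowance is what to mind; what carries over to a next step computed alike is the barrier at B3LYP/def2-SVP plus the class's median, with an allowance of 0.5 kcal/mol, as an estimate of the barrier at B3LYP-D3(BJ)/def2-SVP: it held in eight of ten or more of these steps. Taken as it is, this step's barrier at B3LYP/def2-SVP misses the one at B3LYP-D3(BJ)/def2-SVP by 0.2 kcal/mol; the sum with the median, 32.4 kcal/mol, is 0.1 kcal/mol off, within the allowance. The 244 steps counted include this step. On the same geometries the more reliable ωB97M-V/def2-TZVP gives this step a barrier of 39.8 kcal/mol.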